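Which bonds are made and broken in `Fc1ccc([C:6]#[CH:8])cc1.C[BH:7]C>>C[B:7](C)[C:6](c1ccc(F)cc1)=[CH2:8]`, and what does the barrier of this step come to? As drawn, from left to right, this step is a hydroboration of an alkyne by a free monomeric borane, boron and hydrogen adding to one side over four centres. C6-B7 and C8-H7 have to be made, B7-H7 has to be broken, and C6-C8 drops from a triple to a double bond. One molecule is the terminal alkyne `[CH:8]#[C:6]c1ccc(F)cc1`: a six-membered carbon ring with a fluorine atom on one ring carbon and the alkyne unit on the ring carbon opposite. C6 is the internal alkyne carbon, bonded to the ring and to C8. C8 is the terminal carbon and bears one hydrogen atom. The other molecule is dimethylborane `C[BH:7]C`. Its boron atom, B7, carries two methyl groups and H7, three bonds in all. In the product `[CH2:8]=[C:6]([B:7](C)C)c1ccc(F)cc1`, C6 bears the ring, a double bond to C8 and the dimethylboryl group through B7. C8 now bears two hydrogen atoms, the former H7 and the one it had in the alkyne, and B7 bears the two methyl groups and C6. The two barriers told here count from the separated molecules; in this class two molecules meet at the saddle point; all at B3LYP-D3(BJ)/def2-SVP, geometries and harmonic frequencies too, as ideal gases at 298.15 K and 1 atm each. A free energy of activation holds more than the electronic barrier: the changes in zero-point energy and thermal enthalpy, and the entropy change times minus the temperature. This step's barrier: 2.5 kcal/mol in electronic energy, 15.6 kcal/mol in free energy; the correction is +13.1 kcal/mol. Two molecules become one unit at the saddle point, so free motion turns into vibration: the entropy term alone comes to +12.2 kcal/mol. Counted over 76 of the class's steps, the correction has a median of +13.5 kcal/mol; the middle four fifths reach from +10.9 kcal/mol to +14.5 kcal/mol; the step told here lies inside that range. For a further step of the class: its electronic barrier plus 13.5 kcal/mol, margin 2.6 kcal/mol: enough in at least four of five counted steps. Here: 16.0 kcal/mol by the sum, 15.6 kcal/mol by the calculation: 0.4 kcal/mol apart, inside the margin.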